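In `C=C(C)[C:2](=[CH2:6])[NH:4][C:3](=O)O>>[H]/[N:4]=[C:2](\C(=C)C)[CH2:6][C:3](=O)O`, the reactant carries a carboxyl group on N4, and N4 stands on C2 of a diene, the carbon that also bears an isopropenyl group and the doubly bonded terminal methylene C6.

A class means here the same pattern of bonds that form, break or change their order, between the same elements; its members are steps of two public data sets, computed anew.

The reactant is a carbamic acid: C3 holds a carbonyl oxygen, a hydroxyl group and N4, while N4 holds C3, C2 and one hydrogen. C2 bears no hydrogen; its three neighbours are N4, C6 and the central carbon of the isopropenyl group. That group has a methyl group and a double bond of its own to a terminal methylene. Its double bond and the C2-C6 double bond are joined by one single bond, so the carbon chain of the reactant is a conjugated diene, with C6 at one end. Both species are neutral as drawn, with no formal charges, and they are isomers.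

In this step the carboxyl group changes its point of attachment from the nitrogen to the methylene carbon. The C3-C6 bond forms, and the N4-C3 bond breaks. The N4-C2 bond rises to a double bond, and the C2-C6 bond drops to a single bond. The new bond joins two atoms that are three bonds apart in the reactant, along the path C6, C2, N4, C3. At the saddle point the reacting atoms form a ring of four atoms.

The product is a beta-imino acid: C6 now links C2 to the carboxyl carbon C3, and N4 is an imine nitrogen that bears one hydrogen. C6 has two hydrogens on both sides of the arrow.

Barriers from the minimum at the reactant end of the path, in electronic energy, in the gas phase, on geometries optimised at B3LYP-D3(BJ)/def2-SVP.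

The barrier of this step: 60.4 kcal/mol at M06-2X/def2-TZVP; 58.1 kcal/mol at ωB97M-V/def2-TZVP; the move, -2.3 kcal/mol.

Of its class 196 steps are computed alike: for them that move has a median of -1.6 kcal/mol, and eight of ten lie between -2.2 kcal/mol and 0.0 kcal/mol: this step lies under the lower end of that span.

Add the class's median to a barrier at M06-2X/def2-TZVP: in eight of ten or more of these steps the sum lay within 1.6 kcal/mol of the barrier at ωB97M-V/def2-TZVP; on a next step of the class allow for as much.

For this step the sum is 58.8 kcal/mol and the barrier at ωB97M-V/def2-TZVP 58.1 kcal/mol: 0.7 kcal/mol apart, within the allowance; the allowance is the longer of the span's two sides, so a step beyond the span's nearer end can still lie within the allowance; without the median added the miss is 2.3 kcal/mol; this step is itself among the 196 steps counted.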